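Drawing first: `CC(=O)OC[C:8](=[O:7])[N-:1][N+:4]#[C:5]c1ccccc1>>CC(=O)OC[c:8]1[o:7][c:5](-c2ccccc2)[n:4][n:1]1`. C5 carries a phenyl ring and is triple-bonded to N4, which has the formal positive charge. N4 is bonded to N1, and N1 has the formal negative charge, with C8 as its other neighbour. C8 is a carbonyl carbon, double-bonded to O7, and its remaining substituent is a methylene group. The oxygen on that methylene belongs to an acetate ester. Note for later: there is one reactant here, an open chain, and the ring closes within it, with the carbonyl oxygen as one end and the phenyl-bearing carbon as the other.

What happens: C5-O7 forms, joining that oxygen to that carbon. In the same step C8-O7 drops to a single bond, N1-C8 rises to a double bond, and C5-N4 goes from triple to double. The formal charges on N1 and N4 are gone. The product is a neutral molecule with a new five-membered ring made of two neighbouring nitrogens, two carbons and one oxygen. In it, C5 bears O7, N4 and the phenyl ring, and C8 bears O7, N1 and the methylene group.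

A card (the numbers of one class's reactions, counted together) of this reaction's class rests on 36 reactions that we have computed ourselves; each is, as drawn, a ring closure of an N-acyl nitrile imine to a 1,3,4-oxadiazole; these reactions all start from a nitrile imine with a carbon-bound group on the nitrile carbon and an acyl, methoxycarbonyl, dimethylcarbamoyl or (methylthio)carbonyl group on the end nitrogen. At ωB97M-V/def2-TZVP//B3LYP-D3(BJ)/def2-SVP in the gas phase, all energies are electronic; a barrier counts from the minimum at the reactant end of the path. The card's barriers have a median of 5.1 kcal/mol; eight of ten lie between 4.8 kcal/mol and 5.7 kcal/mol. For a member left out, the estimate by the others' median lies 0.4 kcal/mol from its calculated barrier on the mean; it comes within two kcal/mol for 100% of the members. Without this reaction in the count the card's median, its estimate, is 5.1 kcal/mol. Computed, this reaction's barrier comes to 5.1 kcal/mol. That lies inside the span of the card's middle eight tenths. Estimate and calculation agree to the tenth, where the card's mean error is 0.4 kcal/mol. At the saddle point, C5-O7: between 2.28 Å and 2.31 Å in eight of ten of the card's reactions, 2.30 Å by the card's estimate, 2.30 Å in the calculation.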